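`O=[N+]([O-])c1cccc([C@:5]23[CH:10]=[CH:1][C@H:6]([CH:3]=[CH:7]2)[CH2:8][CH2:2]3)c1`

I start with the bonds. C5-C2 and C6-C8 have to break, and no new bond forms between atoms that were apart. Here is the step: `O=[N+]([O-])c1cccc([C@:5]23[CH:10]=[CH:1][C@H:6]([CH:3]=[CH:7]2)[CH2:8][CH2:2]3)c1>>O=[N+]([O-])c1cccc(-[c:5]2[cH:10][cH:1][cH:6][cH:3][cH:7]2)c1.[CH2:8]=[CH2:2]`.

I read the left side. C5 and C6 are the two bridgeheads. Three bridges run between them: C10 and C1, C7 and C3, C2 and C8. C10-C1 and C3-C7 are drawn double. C2 and C8 are joined by a single bond. I count the hydrogens: C10, C1, C3 and C7 carry one each, C2 and C8 two each. Each of the three rings I can trace through both bridgeheads has six atoms. C5 carries the nitrophenyl group. C6 carries a hydrogen. The nitro group stands meta to C5 on that outer ring, and the outer ring bears no labels.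

Now the right side. C5, C10, C1, C6, C3 and C7 make up a new benzene ring. C5 still holds the nitrophenyl group by a single bond. C8-C2 rises to a double bond, and C8 and C2 leave as ethene.

The step drawn here, read from left to right, is a retro-Diels-Alder loss of an alkene from a bicyclooctadiene to an arene.

I have the structures, and now I fix my terms. Barriers are counted from the minimum at the reactant end of the path; unless something else is named they are given in electronic energy, in the gas phase, at B3LYP-D3(BJ)/def2-SVP. By bond order is meant the Wiberg bond order in the IAO basis, by charge the IAO charge.

C5 and C6 are the atoms I watch, and each gives up one bond. 3% into the stretch of the path in which the bonds change, the electronic energy at B3LYP-D3(BJ)/def2-SVP in the gas phase stands at 6.2 kcal/mol above the minimum at the reactant end of the path; C5-C2 is 1.78 Å long (bond order 0.84), C6-C8 is 1.63 Å long (0.91).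

Two things are still open for me, and I take them one at a time. Where does the transition state lie? The transition state comes at 43% of the stretch of the path in which the bonds change. Judged by how far the bond changes have come, the transition state is central.

How high does it stand? The calculation gives a 25.7 kcal/mol barrier in electronic energy above the minimum at the reactant end of the path at B3LYP-D3(BJ)/def2-SVP in the gas phase. Beside it I set a 32.9 kcal/mol barrier in electronic energy above the minimum at the reactant end of the path at ωB97M-V/def2-TZVP//B3LYP-D3(BJ)/def2-SVP in the gas phase. The path runs in one stage.

Now I watch C2 and C8, the two carbons of the ethene, and their links to the bridgeheads. 52% into the stretch of the path in which the bonds change, the electronic energy at B3LYP-D3(BJ)/def2-SVP in the gas phase stands at 24.5 kcal/mol above the minimum at the reactant end of the path; C5-C2 is 2.23 Å long (bond order 0.33), C6-C8 is 2.11 Å long (0.39). At 52% of that stretch the path is not yet at its end: the energy there lies 36.9 kcal/mol above the minimum at the product end of the path. For the whole step I have a reaction energy of -12.4 kcal/mol in electronic energy between the minima at the two ends of the path at B3LYP-D3(BJ)/def2-SVP in the gas phase.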